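`[Ru:6]<-1(<-[C]2N(c3c(cccc3C)C)C=CN2c2c(cccc2C)C)(=[CH:3]C)([Cl:4])([Cl:2])<-[CH2:5]=[CH:1]1c1c([nH]c(=O)n([C@H]2C[C@@H]([C@@H](OC2)CO)O)c1)=O`

The uracil ring on C1 and the methyl group on C3 stay in place across the step, and the uracil nitrogen keeps its six-membered oxygen ring with hydroxyl and hydroxymethyl groups. The step is drawn here: `[Ru:6]<-1(<-[C]2N(c3c(cccc3C)C)C=CN2c2c(cccc2C)C)(=[CH:3]C)([Cl:4])([Cl:2])<-[CH2:5]=[CH:1]1c1c([nH]c(=O)n([C@H]2C[C@@H]([C@@H](OC2)CO)O)c1)=O>>[Ru:6]1([Cl:4])([Cl:2])([C@@H:3](C)[CH2:5][C@H:1]1c1cn([C@H]2C[C@@H]([C@H](CO)OC2)O)c(=O)[nH]c1=O)<-[C]1N(c2c(cccc2C)C)C=CN1c1c(C)cccc1C`

The step is the closure of a four-membered ring from a ruthenium carbene and a bound alkene. Arrows mark atoms through which ligands lend electrons to the metal, and arrows from neighbouring carbons stand for one side-on hold. At the start Ru6 bears a dixylyl imidazolylidene carbene and two chloride ligands. As drawn, C3-C5 forms; the side-on hold of the alkene gives way to a bond from C1 to Ru6. The drawing leaves it out, but at the end C5 is in contact with Ru6. The source of both energies and geometries is OrbMol v2 (a neural network potential); OrbMol v2 aims to copy ωB97M-V/def2-TZVPD, and a small network trained at that level on similar steps corrected energies and geometries alike. The complex was computed as a singlet at all three points.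

The forecaster saw the drawing, the kind of step, the method and a note on the starting form, but no number. The forecaster judged that the strong carbene donor pushed electron density into the metal and supported the crowded four-membered ring, while the chlorides stayed on as hard anchors of a neutral complex. It reasoned that an alkene already on the metal needed little reorganisation, with C3 moving in on C5 as C1 slid from side-on contact into a true metal-carbon single bond. It considered the new bond sensible at the unhindered C5, yet noted that the uracil ring on C1 and the methyl group on C3 left both metal-attached carbons substituted. The forecaster expected these groups to press against the xylyl rings and chlorides, lifting the barrier a little above that of a simple ethylene case and taking away from the stability of the product. It also reasoned that the electron-poor uracil might stabilise the starting alkene, and that losing its conjugation with the alkene cost a little more. As a partial offset, it weighed a carbon-carbon sigma bond replacing the weaker metal-carbene pi bond and the alkene pi bond, and it judged that the method favoured compact metallacycles. It therefore expected a low barrier, a step ending a little downhill, and a saddle point early to central with C3-C5 still long.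

The measure is gas-phase electronic energy, from the starting form. The calculation finds a 1.5 kcal/mol barrier. The barrier rests on one initial conformer. The same profile gives 5.8 kcal/mol for the reverse step. Counted from the start, the final form is 4.3 kcal/mol lower. The electronic energies hold no zero-point energy. In one direction, forward or back, the barrier lies near the method's error.

C3-C5 is 2.11 Å at the saddle and 1.58 Å in the second minimum. C1-C5 is 1.36 Å in the first minimum, 1.41 Å at the saddle and 1.58 Å in the second minimum. In the first minimum Ru6-C3 is 1.81 Å, at the saddle point 1.85 Å, in the second minimum 1.96 Å. Ru6-C1 is 2.16 Å in the transition state and 1.96 Å in the second minimum. Ru6-C5 is 2.27 Å at the saddle and 2.20 Å in the second minimum. The angle C3-Ru6-C1 passes from 110° in the first minimum to 96° at the saddle point and to 88° in the second minimum. The angle Cl4-Ru6-Cl2 moves from 176° through 177° at the saddle point to 175°.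

For the barrier the guess stood at 8.0 kcal/mol, 6.5 kcal/mol too high. The guess for end minus start, -2.0 kcal/mol, was 2.3 kcal/mol too high. On C3-C5 at the saddle the forecaster gave 2.15 Å, which is 0.04 Å too long.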